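`CN1[CH2:9][CH:8]=[C:7](c2ccoc2)[CH2:6]1`

H9-H6 has to be made, and H9-C9 and C6-H6 have to be broken, in the step `CN1[CH2:9][CH:8]=[C:7](c2ccoc2)[CH2:6]1>>Cn1[cH:9][cH:8][c:7](-c2ccoc2)[cH:6]1.[H][H]`. Those are the three bonds that appear or vanish outright. To a synthetic chemist this is a plain dehydrogenation, with no oxidant and no catalyst in the drawn equation. Start with the reactant, `CN1[CH2:9][CH:8]=[C:7](c2ccoc2)[CH2:6]1`. It is a five-membered ring of four carbons and one nitrogen, with a methyl group on the nitrogen, one carbon-carbon double bond in the ring, and a furan ring attached to one end of that double bond. Reading around the ring from the nitrogen, we meet C9, a methylene carbon, then C8, which carries one hydrogen, then C7, which carries the furan ring, then C6, a second methylene carbon, and so back to the nitrogen. The double bond is C8-C7. So C9 and C6 are the two carbons bonded to the nitrogen, and each of them holds two hydrogens as drawn. H9 is one of the pair on C9, and H6 is one of the pair on C6. The other hydrogen on each of these carbons stays where it is. H9 and H6 end up in one molecule of hydrogen, the second product, `[H][H]`. Nothing else leaves the ring, and all five ring atoms remain in place. In a Kekulé drawing of the product, `Cn1[cH:9][cH:8][c:7](-c2ccoc2)[cH:6]1`, C9-C8 rises to a double bond, C7-C6 rises to a double bond, and C8-C7 drops to a single bond. So the ring goes from one double bond to two, and the product is a pyrrole with the methyl group on its nitrogen and the furan ring on C7. How high a barrier stands in front of this loss of hydrogen?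

No structure was relaxed in a solvent: each number there rests on single points at the gas-phase geometries and is set against the gas phase; energies are electronic, at B3LYP-D3(BJ)/def2-SVP, the barrier counted from the minimum at the reactant end of the path; 0.5 kcal/mol or less counts as about the same. For this loss of hydrogen from the ring, the calculation finds a barrier of 45.8 kcal/mol in the gas phase. In the conductor-like model acetonitrile lowers the barrier by 1.5 kcal/mol and toluene lowers it by 0.8 kcal/mol. In SMD acetonitrile lowers the barrier by 1.3 kcal/mol and toluene lowers it by 0.4 kcal/mol: the second counts as about the same as in the gas phase. The methyl group stays on the ring nitrogen from start to end of the step. Which of the two continuum models is used, the conductor-like one or SMD, moves the barrier by no more than 0.5 kcal/mol for either solvent. The charges are IAO charges. The named atoms are the ring carbons C6, C7, C8 and C9 and the hydrogens H9 and H6; at them H9-H6 forms, H9-C9 and C6-H6 break, C9-C8 and C7-C6 rise to double bonds, and C8-C7 drops to a single bond. Signs aside, the named atoms bear 0.21 e less charge at the transition state than at the reactant end of the path. Take 100 steps computed alike whose named atoms bear over 0.10 e less charge, signs aside, at the transition state: acetonitrile in the conductor-like model lowers the barrier in 31 of them, leaves it about the same in 36 and raises it in 33; this step is among the 31 with the lower barrier; in SMD acetonitrile lowers this step's barrier.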